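The groups on the reacting atoms can be read from the drawing of the step, `C[C:2](=O)[O:4]/[CH:8]=[N:3]/c1ccoc1>>C[C:2](=O)[N:3](c1ccoc1)[CH:8]=[O:4]`. As drawn, from left to right, this step is a Mumm rearrangement.

What is the molecule on the left? C2 is the carbonyl carbon of an acetyl group: it carries a methyl group and a doubly bonded oxygen, and its remaining partner is O4. O4 is a bridging oxygen, singly bonded to both C2 and C8. C8 carries one hydrogen and a double bond to N3. N3 bears a furan ring, attached through a ring carbon that is one atom removed from the ring oxygen.

What is the molecule on the right? Here N3 has three single bonds: to the acetyl carbon C2, to the furan ring and to C8. C8 is the carbon of a formyl group, with one hydrogen and with O4 as its carbonyl oxygen. The nitrogen thus carries two acyl groups, acetyl and formyl.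

Which bonds are new, and which are gone? N3-C2 forms and O4-C2 breaks: the acetyl carbon C2 passes from O4 to N3. C8-O4 rises to a double bond, and C8-N3 drops to a single bond.

Each reaction energy is taken between the reactant and the product, each at its lowest located minimum; all energies are electronic energies in the gas phase; both levels are run on one set of geometries, from B3LYP-D3(BJ)/def2-SVP. The reaction energy of this step is -16.8 kcal/mol at B3LYP-D3(BJ)/def2-SVP, -15.6 kcal/mol at B3LYP-D3(BJ)/def2-TZVP; the shift is +1.2 kcal/mol. Within the class, over 147 counted steps, the shift has a median of +2.1 kcal/mol, eight of ten from +1.2 kcal/mol to +2.8 kcal/mol; this step, one of those counted, lies at the lower end of that span. As to a further step of the class, the estimate of the reaction energy at B3LYP-D3(BJ)/def2-TZVP is the value at B3LYP-D3(BJ)/def2-SVP plus 2.1 kcal/mol, allowing 0.9 kcal/mol (how far that span reaches from its median); the margin is on the shift between the two levels alone, not on how accurate either level is. Applied to this step, the rule turns -16.8 kcal/mol into -14.7 kcal/mol (plus 2.1 kcal/mol), against -15.6 kcal/mol at B3LYP-D3(BJ)/def2-TZVP; the difference, 0.9 kcal/mol, is inside the margin.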